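`[CH3:9][OH:6].CC(C)[N:8]=[C:3](C)C`

A hydroxyl group and three hydrogens sit on C9 of methanol; two methyl groups sit on C3 of the imine, and an isopropyl group sits on its N8: `[CH3:9][OH:6].CC(C)[N:8]=[C:3](C)C>>[CH2:9]=[O:6].CC(C)[NH:8][CH:3](C)C`. The step drawn here, read from left to right, is an uncatalysed transfer of two hydrogens from an alcohol to an imine. In methanol, O6 carries H6, and H9 is one of the three hydrogens on C9. In the imine, C3 and N8 share a double bond. The product side holds formaldehyde and diisopropylamine. H9 passes from C9 to C3, and H6 passes from O6 to N8. The new bonds are H9-C3 and H6-N8; H9-C9 and O6-H6 are gone. C9-O6 rises to a double bond, and two hydrogens remain on C9 of formaldehyde. C3-N8 drops to a single bond. C3 now bears the former H9, two methyl groups and N8, an arrangement that forms a second isopropyl group on N8, and H6 is the third substituent on that nitrogen. Each reaction energy is taken between the separate, relaxed molecules of the two sides; the two levels differ in how the energy is computed, not in the structures: the geometries are those of B3LYP-D3(BJ)/def2-SVP; electronic energies in the gas phase are used throughout. For this step the calculation gives a reaction energy of 0.9 kcal/mol at B3LYP-D3(BJ)/def2-SVP and of 3.4 kcal/mol at B3LYP-D3(BJ)/def2-TZVP: the reaction energy shifts by +2.5 kcal/mol. Among the 168 steps counted for this class, shifts run from +1.2 kcal/mol to +3.2 kcal/mol in eight cases of ten, with a median of +2.1 kcal/mol; this step, one of those counted, lies inside that span. On a further step of the class, add 2.1 kcal/mol to the value at B3LYP-D3(BJ)/def2-SVP, and the result estimates that step's reaction energy at B3LYP-D3(BJ)/def2-TZVP, give or take 1.1 kcal/mol, that span's farthest reach from its median; it is the shift's spread that the margin measures: how near either level comes to the true value is another matter. Worked on this step, 0.9 kcal/mol plus 2.1 kcal/mol makes 3.0 kcal/mol, where B3LYP-D3(BJ)/def2-TZVP gives 3.4 kcal/mol, 0.4 kcal/mol away, inside the margin.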